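Which bonds have to be made and broken in `C=C[C:1]#[N+:5][O-:6].FC(F)(F)[C:7]#[C:2]C(F)(F)F>>C=C[c:1]1[n:5][o:6][c:2](C(F)(F)F)[c:7]1C(F)(F)F`, and what barrier does this step have in two kinds of calculation? Two bonds have to be made, C1-C7 and O6-C2, and the drawing shows none that breaks. The step drawn here, read from left to right, is a 1,3-dipolar cycloaddition of a nitrile oxide to an alkyne. In the nitrile oxide `C=C[C:1]#[N+:5][O-:6]`, C1 is triply bonded to N5, N5 bears the formal positive charge, and O6, bonded to N5, bears the formal negative charge. C1 also carries the vinyl group. The alkyne `FC(F)(F)[C:7]#[C:2]C(F)(F)F` has the triple bond C7-C2, and each of these two carbons bears a trifluoromethyl group. The two ends of the alkyne are alike as drawn, and only the labels tell them apart. C1 and O6 are the two ends of the three-atom unit C1, N5, O6; C1 pairs with C7 and O6 with C2. At the saddle point the reacting atoms form a ring of five atoms. The product `C=C[c:1]1[n:5][o:6][c:2](C(F)(F)F)[c:7]1C(F)(F)F` holds a new five-membered ring, closed by C1-C7 and O6-C2, and the formal charges of N5 and O6 are gone. In it C1 is bonded to the vinyl group, N5 and C7, C2 to O6, C7 and a trifluoromethyl group, and C7 to its own trifluoromethyl group. The triple bonds C1-N5 and C7-C2 of the reactants stand in the product as ring bonds. Geometries from B3LYP-D3(BJ)/def2-SVP; on them electronic energies in the gas phase, barriers from the complex of the two partners. This step's barrier reads 16.5 kcal/mol at M06-2X/def2-TZVP and 13.9 kcal/mol at ωB97M-V/def2-TZVP, a move by -2.6 kcal/mol. In its class the 37 steps computed alike have a median move of -2.2 kcal/mol; the middle eight tenths reach from -3.4 kcal/mol to -1.4 kcal/mol: this step lies inside that span. Take what M06-2X/def2-TZVP gives for the barrier of a next step computed alike, add the class's median, and the result estimates the ωB97M-V/def2-TZVP barrier within an allowance of 1.2 kcal/mol: among the steps counted the allowance covered eight of ten or more. Left as they are, this step's two barriers are 2.6 kcal/mol apart; once the median is added the distance is 0.4 kcal/mol (the sum: 14.3 kcal/mol): within the allowance. This step is itself among the 37 steps counted.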